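`CC(C)(C)O/[CH:5]=[CH:3]\[O:1][CH2:8]/[CH:2]=[CH:4]/C>>CC(C)(C)O[C@@H:5]([C@H:4](C)[CH:2]=[CH2:8])[CH:3]=[O:1]`

As drawn, the reactant is an allyl vinyl ether: a crotyl group hangs on the oxygen of a vinyl unit whose other carbon bears a tert-butoxy group. The product is an aldehyde with a terminal vinyl group. One bond forms, C5-C4, and one bond breaks, O1-C8.

Reactant end of the path, transition state, product end: in that order, the Wiberg orders (IAO basis, at B3LYP-D3(BJ)/def2-SVP) of the bonds that change: C5-C4 0.00, 0.24, 0.96; O1-C8 0.93, 0.29, 0.00; C3-O1 1.06, 1.48, 1.93; C8-C2 1.02, 1.49, 1.97; C5-C3 1.77, 1.39, 0.95; C2-C4 1.91, 1.47, 1.01.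

O1-C8 is the link between the ether oxygen and the allylic methylene group, and C5-C4 joins the carbon that bears the tert-butoxy group to the carbon that bears the methyl group. In the calculation, of the bonds that form or break, O1-C8, which breaks, has come furthest at the transition state, 69% of its change in bond order, and C5-C4, which forms, least, 25%.

At the transition state the reacting atoms form a ring of six atoms, a boat.

In the mode that belongs to the single imaginary frequency of 319i cm-1 at the transition state, O1-C8 has the largest share of the stretching of the two forming and breaking bonds: 62%.

Again reactant end, transition state, product end of the path: the labelled atoms' IAO charges, at B3LYP-D3(BJ)/def2-SVP, in e: C5 -0.04, 0.01, 0.06; C3 0.00, 0.12, 0.25; O1 -0.34, -0.44, -0.37; C8 -0.04, -0.17, -0.29; C2 -0.15, -0.17, -0.13; C4 -0.12, -0.08, -0.10.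

C8 is the methylene carbon next to the ether oxygen in the reactant and the terminal alkene carbon in the product. By the computed charges, on the way to the transition state C8 has become more negative by 0.13 e: the largest such shift among the labelled atoms.

C3 is the vinyl carbon bonded to O1, and it is the aldehyde carbon of the product. On the other side, the largest shift toward positive charge among the labelled atoms on the way to the transition state is C3's: 0.12 e.

Reactant end of the path, transition state, product end: in that order, the sum of the Wiberg orders of the changing bonds that end at one atom: C8 (O1-C8 and C8-C2): 1.95, 1.78, 1.97, the transition state's the lowest of the three; C3 (C3-O1 and C5-C3): 2.83, 2.87, 2.88, all three within 0.10 of each other.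

For the passage of the allyl vinyl ether through the boat ring, the calculation finds a barrier in electronic energy above the reactant at its lowest located minimum at ωB97M-V/def2-TZVP//B3LYP-D3(BJ)/def2-SVP in the gas phase that comes to 34.1 kcal/mol.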